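Bonds to make and break in `O=[N+]([O-])[c:1]1nc[cH:3][n:4][n:2]1.CC(C)(C)C[C:6]#[CH:7]>>CC(C)(C)C[c:6]1[cH:3]cn[c:1]([N+](=O)[O-])[cH:7]1.[N:4]#[N:2]`: C1-C7 and C3-C6 have to form, C1-N2 and N4-C3 have to break. The step drawn here, read from left to right, is a Diels-Alder reaction of a triazine or pyridazine with an alkyne in which dinitrogen leaves in the same kinetic step. From the saddle point the path followed at this level leads down to the aromatic ring and dinitrogen and passes the bicyclic adduct's geometry without stopping at a minimum.

The ring partner is `O=[N+]([O-])[c:1]1nc[cH:3][n:4][n:2]1`, a six-membered ring of three nitrogens and three carbons. Going round it once: C1 carries the nitro group and sits between N2 and an unlabelled ring nitrogen; N2 is bonded to N4, and N4 to C3; C3 carries a hydrogen and is bonded to an unlabelled ring carbon with its own hydrogen, which closes back onto the unlabelled nitrogen. C1 and C3 stand across the ring from each other, and these are the two carbons that take on the alkyne. The other partner is `[CH:7]#[C:6]CC(C)(C)C`, a terminal alkyne: C7 is the end carbon with one hydrogen, and C6 carries a methylene joined to a tert-butyl group. As drawn, C7 goes to the nitro-bearing C1, and C6 goes to C3. N2 and N4 leave as `[N:4]#[N:2]`, with N2-N4 as its triple bond. New in `CC(C)(C)C[c:6]1[cH:3]cn[c:1]([N+](=O)[O-])[cH:7]1` is a pyridine ring, closed by C1-C7 and C3-C6, with C7-C6 as a ring bond in place of the triple bond of the alkyne. Its one nitrogen is bonded to C1, which bears the nitro group; C7 and C3 each bear a hydrogen, and C6 bears the methylene with its tert-butyl group.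

On geometries from B3LYP-D3(BJ)/def2-SVP throughout: electronic energies in the gas phase, with barriers from the separated molecules. At B3LYP-D3(BJ)/def2-SVP this step's barrier is 15.6 kcal/mol, at ωB97M-V/def2-TZVP 19.7 kcal/mol: a move by +4.1 kcal/mol. The median move among 296 steps of its class computed alike is +4.1 kcal/mol; eight of ten of those steps lie between +3.0 kcal/mol and +6.4 kcal/mol: this step lies inside that span. The barrier at ωB97M-V/def2-TZVP of a next step computed alike is estimated by its barrier at B3LYP-D3(BJ)/def2-SVP with the class's median added, give or take 2.3 kcal/mol: for eight of ten or more of the counted steps the allowance was enough. With nothing added this step's barriers at B3LYP-D3(BJ)/def2-SVP and at ωB97M-V/def2-TZVP lie 4.1 kcal/mol apart; the median puts the sum at 19.7 kcal/mol, a distance of 0.0 kcal/mol: within the allowance. This step is itself among the 296 steps counted.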